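`N#CC[N:9]=[N+:1]=[N-:6].COC(=O)C[C:4]#[CH:7]>>COC(=O)C[c:4]1[n:9](CC#N)[n:1][n:6][cH:7]1`

`Clc1ccccc1[N:9]=[N+:1]=[N-:6].COC(=O)C[C:4]#[CH:7]>>COC(=O)C[c:4]1[n:9](-c2ccccc2Cl)[n:1][n:6][cH:7]1`

As drawn, from left to right, either reaction is a 1,3-dipolar cycloaddition of an azide to an alkyne.

The one change between the two structures is the group on N9. The cyanomethyl member carries a methylene carbon there, with a cyano group on that carbon. The 2-chlorophenyl member carries a benzene ring, joined to N9 through a ring carbon, with a chlorine on the neighbouring ring carbon. Either group sits directly on an atom that gains a bond.

Everything else is shared. Each azide is a chain of three nitrogens, N9, N1 and N6, with the formal plus charge on the central N1 and the formal minus charge on the terminal N6. The partner in both members is a methyl ester with an alkyne made of C4 and C7: C7 carries a hydrogen, and C4 carries a methylene carbon that leads to the ester group.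

In both reactions two bonds form, N9-C4 and N6-C7, and none breaks. C4-C7, drawn triple in the alkyne, ends as a ring bond of the product, and N1-N6 is a ring bond there as well. Each product has a five-membered ring of three nitrogens and two carbons, running N9, N1, N6, C7, C4. The varied group stands on N9 and the ester arm on C4, which are neighbouring ring atoms, and C7 keeps its hydrogen.

Electronic energy and the gas phase apply to every barrier here; one set of geometries, from B3LYP-D3(BJ)/def2-SVP, serves both levels; a barrier means, for both members, the height above the separated molecules; at 1.0 kcal/mol or less a gap counts as too close to call. The barriers at B3LYP-D3(BJ)/def2-SVP are 8.7 kcal/mol for the cyanomethyl member and 8.1 kcal/mol for the 2-chlorophenyl member; the gap, 0.6 kcal/mol, is too close to call. The cyanomethyl member comes to a barrier of 15.7 kcal/mol at ωB97M-V/def2-TZVP, the 2-chlorophenyl member to one of 14.3 kcal/mol; between the two lies a gap of 1.4 kcal/mol, the 2-chlorophenyl member being the lower. Set against B3LYP-D3(BJ)/def2-SVP, ωB97M-V/def2-TZVP moves the cyanomethyl member's barrier by +7.0 kcal/mol and the 2-chlorophenyl member's by +6.2 kcal/mol; taken as the 2-chlorophenyl member's barrier less the cyanomethyl member's, the gap is -0.6 kcal/mol at B3LYP-D3(BJ)/def2-SVP and -1.4 kcal/mol at ωB97M-V/def2-TZVP, a move of 0.8 kcal/mol. Over 697 counted pairs, made of 504 reactions of this class, 6.0 kcal/mol is the median size of a barrier's move and 0.3 kcal/mol that of a gap's; eight of ten gaps move by 0.7 kcal/mol or less; of the 370 pairs with a called gap at B3LYP-D3(BJ)/def2-SVP the order is the same at ωB97M-V/def2-TZVP for 315, the other way round for 1 and too close to call for 54; this pair is one of those counted. Should a further pair of this class come up, the estimate of the gap at ωB97M-V/def2-TZVP is the gap at B3LYP-D3(BJ)/def2-SVP, to within 0.7 kcal/mol in eight cases of ten; the barriers themselves move at least twice as far: 6.0 kcal/mol in the median against 0.3 kcal/mol; none of these numbers says how accurate either level is. The gap of this pair moves by 0.8 kcal/mol, which lies beyond the 0.7 kcal/mol that covers eight cases of ten; at B3LYP-D3(BJ)/def2-SVP the two are too close to call; at ωB97M-V/def2-TZVP the 2-chlorophenyl member has the lower barrier.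

How often such an estimate holds was counted on some computed cases of the class; for further cases it may hold less often.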